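Start with what hangs on the reacting atoms in `C/[N:9]=[C:3](/[N:1]=[N+:2]=[N-:6])C(C)(C)C`. C3 carries a tert-butyl group and has two nitrogen neighbours: N9, joined to it by a double bond, and N1, joined to it by a single bond. N9 carries a methyl group and has no other substituent. N1 is the inner end of an azide chain, with N1, N2 and N6 in a row, the formal plus charge on N2 and the formal minus charge on N6. With labels, for my own later use: `CC(C)(C)/[C:3](=[N:9]\C)[N:1]=[N+:2]=[N-:6]`. The reactant has no ring anywhere, and neither C3 nor N9 has a hydrogen on it. The carbon of the tert-butyl group that is attached to C3 has three methyl groups on it and no hydrogen.

The whole change, labelled: `CC(C)(C)/[C:3](=[N:9]\C)[N:1]=[N+:2]=[N-:6]>>CC(C)(C)[c:3]1[n:9](C)[n:6][n:2][n:1]1`. One molecule goes to one molecule; no atom comes in and no atom leaves. N6, the free end of the azide chain, bonds to N9: the new bond N9-N6 forms, and that closes the ring. It is the one bond that forms, and as drawn no bond breaks. In the same step, C3-N1 gains double-bond character and N9-C3 drops to a single bond.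

The product `C[n:9]1[n:6][n:2][n:1][c:3]1C(C)(C)C` is a tetrazole. Its ring is five-membered, with one carbon and four nitrogens. Going round it: C3, N9, N6, N2, N1, and back to C3. The tert-butyl group stays on C3 and the methyl group stays on N9, so these two groups end up on neighbouring ring atoms. The three former azide nitrogens are now ring atoms with no substituent: N6 is bonded to N9 and N2, and N1 is bonded to N2 and C3. The product as drawn carries no formal charges.

For this reaction's class there is a card, counted over 34 reactions that we computed ourselves; as drawn, each is an azide-tetrazole ring closure, and each has a path that joins its two ends; all of them start from an N-methylimidoyl azide. Energies are electronic energies at ωB97M-V/def2-TZVP//B3LYP-D3(BJ)/def2-SVP in the gas phase; a barrier counts from the minimum at the reactant end of the path. The card's barriers have a median of 13.8 kcal/mol; eight of ten lie between 13.6 kcal/mol and 14.0 kcal/mol. The card's test on itself: each member is left out in turn and given the median of the others; the mean absolute error is 0.2 kcal/mol, and 100% of the estimates lie within two kcal/mol. Made without this reaction, the estimate is 13.8 kcal/mol. Computed for this reaction itself, the barrier is 12.2 kcal/mol. Among the card's barriers this one lies under the lower end of the span that holds eight of ten. At 1.6 kcal/mol too high, the estimate's miss is larger than the card's mean error of 0.2 kcal/mol. At the saddle point, N9-N6 measures 2.18 Å to 2.20 Å in eight of ten of the card's reactions, 2.19 Å by the card's estimate and 2.23 Å in the calculation. As judged by how far its bonds have changed, the saddle point is early.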